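`[CH:7]#[N+:5][NH-:9].FC(F)(F)[C:1]#[N:4]`

What changes in this ring closure when the trifluoromethyl group on C1 gives way to a 3,5-difluorophenyl group?

Let us start with the drawings. One member is `[CH:7]#[N+:5][NH-:9].FC(F)(F)[C:1]#[N:4]>>FC(F)(F)[c:1]1[nH:9][n:5][cH:7][n:4]1`; the other is `[CH:7]#[N+:5][NH-:9].Fc1cc(F)cc([C:1]#[N:4])c1>>Fc1cc(F)cc(-[c:1]2[nH:9][n:5][cH:7][n:4]2)c1`. The molecule `[CH:7]#[N+:5][NH-:9]` is common to both, and it offers C7 and N9 at the two ends of its chain, with N5 between them. The other molecule offers its cyano group, C1 bonded to N4. C7-N4 forms and N9-C1 forms, and the drawn product has a ring of five atoms. The group that varies sits directly on C1, an atom that gains a bond, and N4 stands next to it.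

Two things are open. How high is the barrier with each group? And what differs at each transition state?

Take the barrier. What follows is electronic energy at ωB97M-V/def2-TZVP on geometries from B3LYP-D3(BJ)/def2-SVP in the gas phase wherever nothing else is named, with each barrier counted from the separated molecules. On that footing, from the trifluoromethyl member to the 3,5-difluorophenyl member the barrier in electronic energy above the separated molecules at ωB97M-V/def2-TZVP//B3LYP-D3(BJ)/def2-SVP in the gas phase goes up by 4.9 kcal/mol, from 3.6 kcal/mol to 8.5 kcal/mol.

Now look at each transition state. The bond orders are of Wiberg's kind, in the IAO basis and the charges are IAO charges, at B3LYP-D3(BJ)/def2-SVP. The group stands on C1. The next bond to ask about is N9-C1, alongside C7-N4. Which of the two new bonds has come further? In the calculation, N9-C1 and C7-N4 are about equally far along at the transition state of the trifluoromethyl member. As for the position along the path, the transition state is early in both members. Setting the pair side by side, the two members are about the same in the mean share of their change in bond order that the two forming bonds have made, the charge on C7 and the charge on N4, all at the transition state.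

How evenly do the bonds change? The synchronicity at the transition state of the trifluoromethyl member, 0.88, is larger than that at the transition state of the 3,5-difluorophenyl member, 0.82. And where does the step end? The reaction energy in electronic energy between the separate, relaxed molecules of the two sides at ωB97M-V/def2-TZVP//B3LYP-D3(BJ)/def2-SVP in the gas phase for the trifluoromethyl member, -92.4 kcal/mol, is lower than that for the 3,5-difluorophenyl member, -85.8 kcal/mol.

What charge sits on the atoms around the group? Turn to C1, the atom that carries it: the charge on C1 at the transition state of the 3,5-difluorophenyl member, 0.15 e, is more positive than that at the transition state of the trifluoromethyl member, 0.07 e. Then N9, the atom bonding to C1: the charge on N9 at the transition state of the trifluoromethyl member, -0.37 e, is more positive than that at the transition state of the 3,5-difluorophenyl member, -0.42 e.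

Does the charge on N9 go along with the barrier in this pair?

In this pair the lower barrier in electronic energy above the separated molecules at ωB97M-V/def2-TZVP//B3LYP-D3(BJ)/def2-SVP in the gas phase goes with the less negative charge on N9 at the transition state.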